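I start with the drawings. I have `COc1ccc([C:7](=[O:4])[CH:6]=[C:1]=[O:5])cc1` and `C[Si](C)(C)[C:7](=[O:4])[CH:6]=[C:1]=[O:5]`, each meeting `C[CH:2]=[O:9]`. The chain runs O4, C7, C6, C1, and O5 sits on C1. The aldehyde brings C2, with its methyl group, and O9. O4-C2 forms and C1-O9 forms, so a ring closes. The one change sits on C7: a ring carbon of the 4-methoxyphenyl group in one member, silicon of the trimethylsilyl group in the other. C7 gains no new partner, but it stands next to O4, which does. That fixes the place of the change.

Now the expectation from the structures. The forecaster reasoned that the 4-methoxyphenyl group would stabilize the conjugated ketene before reaction. It reasoned that this group would push density toward C1 and make C1 a poorer target for O9. The forecaster thought the trimethylsilyl group would feed no such density into C1. It reasoned that this group would also leave O4 a good nucleophile. The forecaster expected the trimethylsilyl member to have the lower barrier. It guessed the size of the gap as well.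

The level is ωB97M-V/def2-TZVP//B3LYP-D3(BJ)/def2-SVP in the gas phase and the energies are given in electronic energy, unless something else is named; a barrier is counted from the separated molecules. The blind forecast that the trimethylsilyl member would have the lower barrier holds: the barrier in electronic energy above the separated molecules at ωB97M-V/def2-TZVP//B3LYP-D3(BJ)/def2-SVP in the gas phase for the trimethylsilyl member, 1.4 kcal/mol, is lower than that for the 4-methoxyphenyl member, 2.7 kcal/mol. On the margin, the blind forecast of 1.5 kcal/mol for the gap by which the trimethylsilyl member would lie below the other, both barriers taken in electronic energy above the separated molecules at ωB97M-V/def2-TZVP//B3LYP-D3(BJ)/def2-SVP in the gas phase, came out 0.2 kcal/mol too large, which counts as a hit. Set side by side, the barrier in electronic energy above the separated molecules at ωB97M-V/def2-TZVP//B3LYP-D3(BJ)/def2-SVP in the gas phase of the 4-methoxyphenyl member lies 1.3 kcal/mol above that of the trimethylsilyl member.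

I go to the transition states now. Charges are IAO charges and bond orders are Wiberg bond orders in the IAO basis, at B3LYP-D3(BJ)/def2-SVP. The transition state is early in both members. O4 is joined to C7, so I ask about O4-C2 and its partner bond here. The trimethylsilyl saddle point has O4-C2 at 2.30 Å and C1-O9 at 2.18 Å at the transition state of the trimethylsilyl member. The other member has O4-C2 at 2.28 Å and C1-O9 at 2.10 Å at the transition state of the 4-methoxyphenyl member. Across the pair, the two members are about the same in the O4-C2 distance, the charge on C1, the charge on C2 and the charge on O9, all at the transition state. I commit to that and look at what differs. O4 itself comes next: I find O4 with a charge of -0.45 e at the transition state of the trimethylsilyl member, beside O4 with a charge of -0.47 e at the transition state of the 4-methoxyphenyl member. Then I turn to C1-O9, at the C1 end of the chain. C1-O9 at the transition state of the trimethylsilyl member, 2.18 Å, is longer than that bond at the transition state of the 4-methoxyphenyl member, 2.10 Å.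

Where does the step end? In the calculation, the reaction energy in electronic energy between the separate, relaxed molecules of the two sides at ωB97M-V/def2-TZVP//B3LYP-D3(BJ)/def2-SVP in the gas phase for the trimethylsilyl member, -37.1 kcal/mol, is lower than that for the 4-methoxyphenyl member, -32.8 kcal/mol. I also have a second pair of barriers to read. The barrier in electronic energy above the separated molecules at B3LYP-D3(BJ)/def2-SVP in the gas phase for the trimethylsilyl member, -3.8 kcal/mol, is lower than that for the 4-methoxyphenyl member, -2.6 kcal/mol.

Does the C1-O9 distance at the transition state go along with the barrier here?

In this pair the lower barrier in electronic energy above the separated molecules at ωB97M-V/def2-TZVP//B3LYP-D3(BJ)/def2-SVP in the gas phase goes with the longer C1-O9 distance at the transition state.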